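Which bonds have to be made and broken in `[H]/N=[CH:1]/[N:9]=[C:4](N)N>>N=[C:1]=[N:9][CH:4](N)N`? You have to make C4-H1 and break C1-H1, and two further bonds change in the same step: C1-N9 rises to a double bond and C4-N9 drops to a single bond. What is called its class here: steps of two public data sets, computed anew, whose bonds form, break and change in order between the same elements and in the same pattern as this one's.

Now look at the reactant. You can read it along a chain of four heavy atoms: an imino nitrogen bearing one hydrogen, then C1, then N9, then C4. What sits on C1? It carries H1, the imino nitrogen by a double bond, and N9 by a single bond. N9 bears no hydrogen; it has its single bond to C1 and its double bond to C4. And on C4? There you find N9 and two amino groups. Three nitrogens on one carbon: that end of the molecule is a guanidine unit, and the imino-bearing carbon C1 is its substituent on N9.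

Neither molecule carries a formal charge, and both are built from the same atoms, two carbons, four nitrogens and six hydrogens. The step is an isomerisation. Where does H1 go? It passes from C1 to C4, two carbons that are each bonded to N9 and have no bond to one another. At the saddle point the reacting atoms form a ring of four atoms: C1, H1, C4 and N9. The amino groups and the imino nitrogen keep their bonds as drawn.

What is new in the product? C1 now bears two double bonds, to the imino nitrogen and to N9, and no hydrogen: this is a carbodiimide unit. C4 now bears the former H1, two amino groups and N9, all by single bonds.

The geometries come from B3LYP-D3(BJ)/def2-SVP; the barriers, electronic energies in the gas phase, count from the minimum at the reactant end of the path. At B3LYP/def2-SVP this step's barrier is 67.7 kcal/mol, at B3LYP-D3(BJ)/def2-SVP 67.1 kcal/mol: a move by -0.6 kcal/mol. For that change the class's median is -0.2 kcal/mol over 44 steps computed alike; eight of ten lie between -0.9 kcal/mol and 0.0 kcal/mol; this step lies inside that span. Between B3LYP/def2-SVP and B3LYP-D3(BJ)/def2-SVP the class's median move is small, -0.2 kcal/mol: on a next step of this class computed alike it is the allowance that counts: 0.7 kcal/mol around the barrier at B3LYP/def2-SVP with the median added, as in eight of ten or more of these steps. For this step too the sum came within the allowance: 67.5 kcal/mol, 0.4 kcal/mol from its barrier at B3LYP-D3(BJ)/def2-SVP; with nothing added the two barriers lie 0.6 kcal/mol apart; this step is one of the 44 steps counted.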